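How high is the barrier of the step `CC(=O)OC[C:2]1=[CH:4][C@H:8](C)[S:6](=O)(=O)[CH2:7]1>>CC(=O)OC[C:2](/[CH:4]=[CH:8]\C)=[CH2:7].O=[S:6]=O`, and how far does that number differ from one level of theory to another?

The reactant as drawn is a five-membered ring of C2, C4, C8, S6 and C7. S6 carries two oxygens and stands between C7, a ring methylene, and C8, which bears a methyl group. C2 bears the acetoxymethyl group and is double-bonded to C4. On the product side the ring is gone: sulfur dioxide stands alone, and the open chain keeps the acetoxymethyl group on C2 and the methyl group on C8. Reading the two sides against each other, C8-S6 and C7-S6 break, and S6 leaves with both its oxygens. C8-C4 rises to a double bond. C2-C7 rises to a double bond as well, and C4-C2 drops to a single bond.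

As drawn, from left to right, this step is a cheletropic loss of sulfur dioxide from a 3-sulfolene to a diene.

The saddle point and the minima on both sides were optimised at B3LYP-D3(BJ)/def2-SVP, and every other level here is a single point on those geometries. Three questions stand open. What is the barrier at the level of the optimisation? What is the reaction energy there? What do the single points give for each?

What follows is electronic energy at B3LYP-D3(BJ)/def2-SVP in the gas phase wherever nothing else is named, with each barrier counted from the reactant at its lowest located minimum. The climb from the ring to the saddle point comes out as a barrier of 20.2 kcal/mol in electronic energy above the reactant at its lowest located minimum at B3LYP-D3(BJ)/def2-SVP in the gas phase. For the step as a whole, the calculation has an 11.7 kcal/mol reaction energy in electronic energy between the separate, relaxed molecules of the two sides at B3LYP-D3(BJ)/def2-SVP in the gas phase.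

Now the single points, taken by name, beginning with B3LYP/6-31G(d). On the same geometries, the climb to the saddle point comes to a barrier of 25.9 kcal/mol in electronic energy above the reactant at its lowest located minimum at B3LYP/6-31G(d)//B3LYP-D3(BJ)/def2-SVP in the gas phase. The step as a whole carries an 8.3 kcal/mol reaction energy in electronic energy between the separate, relaxed molecules of the two sides at B3LYP/6-31G(d)//B3LYP-D3(BJ)/def2-SVP in the gas phase. Set against B3LYP-D3(BJ)/def2-SVP, B3LYP/6-31G(d)//B3LYP-D3(BJ)/def2-SVP raises the barrier, counted from the reactant at its lowest located minimum, by 5.6 kcal/mol, both in electronic energy in the gas phase.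

The remaining level is M06-2X/6-31G(d). How high does it place the saddle point, and what reaction energy does it assign? The saddle point stands at a barrier of 31.0 kcal/mol in electronic energy above the reactant at its lowest located minimum at M06-2X/6-31G(d)//B3LYP-D3(BJ)/def2-SVP in the gas phase. For the step as a whole, the same geometries yield a 19.4 kcal/mol reaction energy in electronic energy between the separate, relaxed molecules of the two sides at M06-2X/6-31G(d)//B3LYP-D3(BJ)/def2-SVP in the gas phase. Set against B3LYP-D3(BJ)/def2-SVP, M06-2X/6-31G(d)//B3LYP-D3(BJ)/def2-SVP raises the barrier, counted from the reactant at its lowest located minimum, by 10.8 kcal/mol, both in electronic energy in the gas phase.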